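Which bonds are new and which are gone in the step below, and between which labelled atoms? In the reactant `CO[C:1](=O)[CH-:9][N+:4](C)(C)[CH2:6][C:5](F)=[CH2:8]`, C9 bears the negative charge, one hydrogen and the methyl ester group through C1, and it is bonded to N4. N4 bears the positive charge and two methyl groups, and its fourth bond goes to the methylene carbon C6. C6 is bonded to C5, which carries the fluorine atom and a double bond to the terminal methylene carbon C8. The product is `CO[C:1](=O)[C@H:9]([CH2:8][C:5](F)=[CH2:6])[N:4](C)C`, a neutral amine that also carries the ester. As drawn, from left to right, this step is a [2,3]-sigmatropic rearrangement of an allylic sulfonium or ammonium ylide. On the product side the new bond is C8-C9, and the bond that is gone is C6-N4. C5-C6 rises to a double bond, and C8-C5 drops to a single bond. C6 is now the terminal methylene carbon, and C8 is a methylene carbon between C5 and C9. C9 holds four different groups, namely hydrogen, the ester through C1, N4 and C8, and it is drawn with a defined configuration. N4 has two methyl groups and C9 as its three neighbours.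

Electronic energies in the gas phase are used throughout; reaction energies are differences between the reactant and the product, each at its lowest located minimum; one set of geometries, optimised at B3LYP-D3(BJ)/def2-SVP, serves both levels. For this step the calculation gives a reaction energy of -38.8 kcal/mol at B3LYP-D3(BJ)/def2-SVP and of -37.1 kcal/mol at B3LYP-D3(BJ)/def2-TZVP, a shift of +1.7 kcal/mol. Over 43 counted steps of this class, the median shift is +5.6 kcal/mol, with eight of ten between +1.6 kcal/mol and +6.2 kcal/mol; this step, one of those counted, lies inside that span. Given a further step of the class, its reaction energy at B3LYP-D3(BJ)/def2-SVP plus 5.6 kcal/mol stands for the one at B3LYP-D3(BJ)/def2-TZVP, allowing 4.0 kcal/mol, as far as that span reaches from the median; that margin is on the change of level alone. Worked on this step, -38.8 kcal/mol plus 5.6 kcal/mol makes -33.2 kcal/mol; the calculation at B3LYP-D3(BJ)/def2-TZVP has -37.1 kcal/mol; the two values lie 3.9 kcal/mol apart, inside the margin.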